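A: Start at the reactant end of the path, with the step as drawn: `CC[C:7](=[O:2])[C@@:8]([O-:6])([O:5]C)[CH:1]1CC1>>CC[C@:7]([O-:2])([C:8](=[O:6])[O:5]C)[CH:1]1CC1`.
B: Read the left side for me, atom by atom.
A: C8 carries four groups: the oxygen O6 with the formal negative charge, the methoxy oxygen O5, the cyclopropyl carbon C1, and C7. C7 is a ketone carbon, double-bonded to O2 and bearing an ethyl group.
B: Name the class.
A: The step drawn here, read from left to right, is a 1,2-shift of a carbon group in the alkoxide adduct of an aliphatic 1,2-diketone, the migration step of the benzilic ester rearrangement.
B: Now the right side.
A: C1 stands on C7, and C8 has lost it. C7 carries O2, now with the formal negative charge, plus the ethyl group and the ring. C8 is an ester carbon, with O6 double-bonded and O5 still bearing its methyl group. C7 and C8 stay bonded on both sides.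
B: The changes as drawn are these: C1-C7 forms, C8-C1 breaks, O6-C8 rises to a double bond, and C7-O2 drops to a single bond.
A: That is the drawn account. The cyclopropyl ring is a three-membered ring in both drawings, and no drawn bond changes in the ethyl group.
B: The path next. Give the conventions.
A: What follows is electronic energy at B3LYP-D3(BJ)/ma-def2-SVP (with p functions on hydrogen) in a conductor-like polarizable continuum model of water, with each barrier counted from the minimum at the reactant end of the path, wherever nothing else is named; the geometries were optimised in that medium too. Charges are IAO charges and bond orders are Wiberg bond orders in the IAO basis.
B: Take C1, between C8 and C7. Where do C1-C7 and C8-C1 stand at the opening point of the path?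
A: In the calculation, 2% of the way along the stretch of the path in which the bonds change, the electronic energy at B3LYP-D3(BJ)/ma-def2-SVP (with p functions on hydrogen) in a conductor-like polarizable continuum model of water lies 5.8 kcal/mol above the minimum at the reactant end of the path; C1-C7 measures 2.35 Å (bond order 0.04), C8-C1 measures 1.59 Å (0.87).
B: Where does the transition state lie?
A: The transition state lies at 46% of the stretch of the path in which the bonds change.
B: How far have the bond changes come there?
A: Judged by how far the bond changes have come at the transition state, 44% on average (under 40% early, over 60% late), the transition state is central; the per cent of the stretch says where it lies on the way, which is another measure.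
B: How high is the transition state?
A: The calculation gives an 18.6 kcal/mol barrier at B3LYP-D3(BJ)/ma-def2-SVP (with p functions on hydrogen) in a conductor-like polarizable continuum model of water, in electronic energy, above the minimum at the reactant end of the path. Beside it stands a 20.4 kcal/mol barrier at ωB97M-V/def2-TZVP//B3LYP-D3(BJ)/ma-def2-SVP (with p functions on hydrogen) in a conductor-like polarizable continuum model of water, in electronic energy, above the minimum at the reactant end of the path. Along the path the bonds change in one stage.
B: Follow C1 onto C7. Where do C1-C7 and C8-C1 stand close to the end of the stretch?
A: On the computed path, 99% of the way along the stretch of the path in which the bonds change, the electronic energy at B3LYP-D3(BJ)/ma-def2-SVP (with p functions on hydrogen) in a conductor-like polarizable continuum model of water lies 0.2 kcal/mol below the minimum at the reactant end of the path; C1-C7 measures 1.62 Å (bond order 0.85), C8-C1 measures 2.27 Å (0.05). From the point at 99% of that stretch the energy has 7.3 kcal/mol yet to fall to the minimum at the product end of the path. The step has a reaction energy of -7.5 kcal/mol at B3LYP-D3(BJ)/ma-def2-SVP (with p functions on hydrogen) in a conductor-like polarizable continuum model of water, in electronic energy, between the minima at the two ends of the path.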